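`N#C[C:9]1=[C:2](c2ccc(Br)cc2)[C@H:6]2O[C@@H:5]1[CH:1]=[CH:4]2>>N#C[c:9]1[c:2](-c2ccc(Br)cc2)[cH:6]o[cH:5]1.[CH:4]#[CH:1]`

`N#C[C:9]1=[C:2](c2c(F)c(F)c(F)c(F)c2F)[C@H:6]2O[C@@H:5]1[CH:1]=[CH:4]2>>N#C[c:9]1[c:2](-c2c(F)c(F)c(F)c(F)c2F)[cH:6]o[cH:5]1.[CH:4]#[CH:1]`

The two reactions shown share their class: either one, taken from left to right as drawn, is a retro-Diels-Alder loss of an alkyne from a 7-oxanorbornadiene to a furan.

Both reactions start from the same core: a six-membered carbon ring bridged by one oxygen, with a cyano group and an aryl group on neighbouring alkene carbons. On the left of either reaction stands that one molecule, with the oxygen bridging C5 and C6, the cyano group on C9 and the aryl group on C2. On the right stand two molecules: a furan, whose ring is C5, C9, C2, C6 and the oxygen, and acetylene, made of C1 and C4.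

Two bonds are gone: C6-C4 breaks and C5-C1 breaks. The right-hand side links no pair of atoms that was unlinked on the left; its new features lie between atoms already joined. C6-C2 rises to a double bond, C9-C5 rises to a double bond, and C1-C4 rises to a triple bond. C2-C9 drops to a single bond.

The one group that changes is the aryl group: a 4-bromophenyl ring in the 4-bromophenyl member, a pentafluorophenyl ring in the pentafluorophenyl member. On both sides it stands on C2, an atom of C2-C9 and C6-C2 that breaks no bond itself, and next to C6, one end of the broken C6-C4. The bromine and the fluorine atoms sit on that aryl ring, clear of every bond that changes.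

Which member has the lower, that is the more negative, reaction energy is said only for differences above 1.0 kcal/mol; at neither level is a structure relaxed again: reactants and products stand as optimised at B3LYP-D3(BJ)/def2-SVP; right-hand side less left-hand side, taken between the separate, relaxed molecules of the two sides: that is either member's reaction energy; what is compared throughout is the electronic reaction energy in the gas phase. The 4-bromophenyl member's reaction energy at B3LYP-D3(BJ)/def2-SVP amounts to 19.7 kcal/mol, the pentafluorophenyl member's to 19.0 kcal/mol: too close to call, the difference being 0.7 kcal/mol. For the reaction energy at B3LYP-D3(BJ)/def2-TZVP the calculation returns 15.4 kcal/mol for the 4-bromophenyl member and 14.2 kcal/mol for the pentafluorophenyl member; the two differ by 1.2 kcal/mol, with the pentafluorophenyl member the lower. The pentafluorophenyl member's reaction energy less the 4-bromophenyl member's equals the energy of an exchange on paper, in which the pentafluorophenyl member's reaction runs forwards and the 4-bromophenyl member's backwards. The step from B3LYP-D3(BJ)/def2-SVP to B3LYP-D3(BJ)/def2-TZVP changes the reaction energy of the 4-bromophenyl member by -4.3 kcal/mol and that of the pentafluorophenyl member by -4.8 kcal/mol; the difference between the two changes by 0.5 kcal/mol, from -0.7 kcal/mol to -1.2 kcal/mol. From 157 reactions of this class 202 pairs were formed and counted: signs aside, the median is 4.6 kcal/mol for a reaction energy's shift and 0.3 kcal/mol for a difference's change, and 0.9 kcal/mol bounds the change in eight pairs out of ten; for the 108 pairs that can be ranked at B3LYP-D3(BJ)/def2-SVP, the ranking at B3LYP-D3(BJ)/def2-TZVP is the same in 97, reversed in none and too close to call in 11; the pairs counted for the class include this pair. Given a further pair from this class, estimate the difference at B3LYP-D3(BJ)/def2-TZVP by the one at B3LYP-D3(BJ)/def2-SVP; eight times out of ten the two lie within 0.9 kcal/mol; of the 108 ranked pairs the ranking survives in 97; for a single reaction energy the median shift is 4.6 kcal/mol: at least twice a difference's 0.3 kcal/mol; whether either level is right in itself, these counts do not say. For this pair the rule is off by 0.5 kcal/mol, a miss within the 0.9 kcal/mol that covers eight pairs in ten; no ranking can be given at B3LYP-D3(BJ)/def2-SVP; at B3LYP-D3(BJ)/def2-TZVP the pentafluorophenyl member is the lower.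

How often such an estimate holds was counted on some computed cases of the class; for further cases it may hold less often.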